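What sits on the atoms that react? In `COC(=O)[CH:6]=[N+:8]=[N-:5]`, C6 carries one hydrogen and a methyl ester group and is double-bonded to N8. N8 bears the formal positive charge and is double-bonded to N5, the end nitrogen, which bears the formal negative charge. In `C[C:7](C)=[CH2:3]`, C7 carries two methyl groups and is double-bonded to C3, a methylene end.

What stands on the other side? The product is `COC(=O)[C@@H:6]1[N:8]=[N:5][CH2:3][C:7]1(C)C`, a ring of five atoms: three carbons and two nitrogens.

The step drawn here, read from left to right, is a 1,3-dipolar cycloaddition of a diazo compound to an alkene.

Which bonds are new, and which are gone? Two bonds form: C6-C7 and N5-C3. C6-N8 drops to a single bond, and C7-C3 drops to a single bond. No pair of atoms bonded on the left stands apart on the right.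

What lies at the reacting atoms in the product? The ester group and the two methyl groups stand on neighbouring ring atoms, C6 and C7. C3, the methylene end, lies between C7 and N5. N8 and N5 are joined by a double bond as drawn, and neither carries a formal charge. C6 is drawn as a stereocentre.

The comparison is of electronic energies in the gas phase; each reaction energy is taken between the separate, relaxed molecules of the two sides; the two levels differ in how the energy is computed, not in the structures: the geometries are those of B3LYP-D3(BJ)/def2-SVP.

This step's reaction energy is -15.8 kcal/mol at B3LYP/def2-SVP and -24.2 kcal/mol at B3LYP-D3(BJ)/def2-SVP, a shift of -8.4 kcal/mol.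

Among the 719 steps counted for this class, shifts run from -9.7 kcal/mol to -6.3 kcal/mol in eight cases of ten, with a median of -7.8 kcal/mol; among those counted, this step lies inside that span.

For a further step in this class, take 7.8 kcal/mol off the value at B3LYP/def2-SVP, and the result estimates that step's reaction energy at B3LYP-D3(BJ)/def2-SVP, with a margin of 1.9 kcal/mol, that span's farthest reach from its median; the margin is on the shift between the two levels alone, not on how accurate either level is.

This step by the rule: -15.8 kcal/mol less 7.8 kcal/mol comes to -23.6 kcal/mol; the calculation at B3LYP-D3(BJ)/def2-SVP has -24.2 kcal/mol, a gap of 0.6 kcal/mol, inside the margin.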